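`C=[C:9]=[C:8]=[C:6]([NH2:1])[CH3:5]`

What sits at the reacting atoms? The reactant is a butatriene. C6 carries an amino group, N1, and a methyl group, C5, and stands at one end of a chain of four carbons linked by three cumulated double bonds. C8, its neighbour in the chain, carries no substituent, and C9 joins C8 to a methylene end: `C=[C:9]=[C:8]=[C:6]([NH2:1])[CH3:5]>>C=[C:9]=[C:8]([C-:6]=[NH2+:1])[CH3:5]`.

The class of this step gathers steps that start from one molecule, drawn from a public data set and recomputed at one level, in each of which, as here, a carbon-carbon bond forms, a carbon-carbon bond breaks, a carbon-nitrogen single bond becomes a double bond and a carbon-carbon double bond becomes a single bond. For the class it counts which bonds change and which of them share an atom, nothing else in the molecule; no member has more than 10 non-hydrogen atoms.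

Which bonds change between these atoms? C5-C8 forms and C5-C6 breaks: the methyl group, with its three hydrogens, passes from C6 to C8 in the same step. C6-N1 rises to a double bond, and C6-C8 drops to a single bond.

Which atoms make up the ring at the saddle point? C5, C6 and C8 form a three-membered ring there, and N1 and C9 lie outside it.

What is new in the product? It is an allene in which C8 bears the methyl group beside C6. C6 has two neighbours, C8 and N1, carries no hydrogen and bears a formal negative charge. N1, with its two hydrogens, bears a formal positive charge. These two charges stand on adjacent atoms and cancel, and the molecule as a whole is neutral.

One level throughout, B3LYP-D3(BJ)/def2-SVP, geometries and harmonic frequencies included; 298.15 K, an ideal gas at 1 atm; in this class one molecule passes through the saddle point; each barrier is taken from the minimum at the reactant end of the path. To reach a free energy of activation the electronic barrier is corrected for zero-point energy, for thermal enthalpy and, through minus the temperature times its change, for entropy. In electronic energy the barrier is 74.4 kcal/mol, in free energy 72.5 kcal/mol: this step's correction comes to -1.9 kcal/mol. Counted over 110 of the class's steps, the correction has a median of -1.6 kcal/mol; the middle four fifths reach from -2.5 kcal/mol to -0.8 kcal/mol; the step told here lies inside that range. With only the electronic barrier of a further step in hand: take off 1.6 kcal/mol, keep 0.9 kcal/mol as margin; at least four of five counted steps lay inside. For this step the median correction gives 72.8 kcal/mol, the computed barrier 72.5 kcal/mol: a gap of 0.3 kcal/mol, inside the margin.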